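Read as drawn, both reactions join the same ketene, `C[CH:4]=[C:9]=O`, to an aldehyde: `[O:8]=[CH:6]C1OCCO1` in one member and `[O:8]=[CH:6]c1cc(F)cc(F)c1` in the other. In each, the new bond C4-C6 forms and the new bond C9-O8 forms, closing a ring over C4, C9, O8 and C6. C4-C9 drops to a single bond, and C6-O8 drops to a single bond. The one change is the group on C6, an atom that gains a bond. In one member that group is a saturated ring with two oxygens on the carbon attached to C6. In the 3,5-difluorophenyl member it is a phenyl ring with two fluorines, and the carbonyl stands directly on that ring.

The forecaster reasoned that the two oxygens on the neighbouring carbon would pull electron density away from C6 through the bonds. It expected this carbonyl to have no conjugation to sacrifice as C6 became pyramidal. The forecaster thought that the two fluorines would activate the carbonyl carbon of the aryl aldehyde as well. It reasoned that the conjugation of that carbonyl with the ring would be partly given up at the transition state, and that this loss would offset the activation. The forecaster concluded that the member with the saturated ring would have the lower barrier, and it guessed a figure for the gap between the two.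

Energies are given in electronic energy at ωB97M-V/def2-TZVP//B3LYP-D3(BJ)/def2-SVP in the gas phase, unless something else is named, and a barrier is counted from the separated molecules. On the direction of the effect: the blind forecast that the 1,3-dioxolan-2-yl member would have the lower barrier holds: the barrier in electronic energy above the separated molecules at ωB97M-V/def2-TZVP//B3LYP-D3(BJ)/def2-SVP in the gas phase for the 3,5-difluorophenyl member, 24.3 kcal/mol, is higher than that for the 1,3-dioxolan-2-yl member, 21.7 kcal/mol. The blind forecast of 2.0 kcal/mol for the gap by which the 1,3-dioxolan-2-yl member would lie below the other, both barriers taken in electronic energy above the separated molecules at ωB97M-V/def2-TZVP//B3LYP-D3(BJ)/def2-SVP in the gas phase, came out 0.6 kcal/mol too small, which counts as a hit. In the calculation, the barrier in electronic energy above the separated molecules at ωB97M-V/def2-TZVP//B3LYP-D3(BJ)/def2-SVP in the gas phase of the 1,3-dioxolan-2-yl member lies 2.6 kcal/mol below that of the 3,5-difluorophenyl member.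

The transition states come next, and for these bond orders are Wiberg bond orders in the IAO basis and charges are IAO charges, at B3LYP-D3(BJ)/def2-SVP. The transition state is early in both members, and the two members are about the same in the mean share of their change in bond order that the two forming bonds have made, the charge on C4, the charge on C9 and the charge on C6, all at the transition state. The group sits on C6. The question then turns to C4-C6 and its partner C9-O8. C4-C6 and C9-O8 are about equally far along at the transition state of the 1,3-dioxolan-2-yl member, while at the transition state of the 3,5-difluorophenyl member, C9-O8 is further along than C4-C6. On how evenly the two bonds change, the synchronicity at the transition state of the 3,5-difluorophenyl member, 0.70, is smaller than that at the transition state of the 1,3-dioxolan-2-yl member, 1.00.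

The step ends in the ring product, and here the reaction energy in electronic energy between the separate, relaxed molecules of the two sides at ωB97M-V/def2-TZVP//B3LYP-D3(BJ)/def2-SVP in the gas phase for the 3,5-difluorophenyl member, -32.5 kcal/mol, is higher than that for the 1,3-dioxolan-2-yl member, -38.5 kcal/mol. Turning to the energies from the method of the geometry optimisation, the barrier in electronic energy above the separated molecules at B3LYP-D3(BJ)/def2-SVP in the gas phase for the 3,5-difluorophenyl member, 18.8 kcal/mol, and that for the 1,3-dioxolan-2-yl member, 17.9 kcal/mol, are about the same.

One reacting atom remains to be compared, the aldehyde oxygen: the charge on O8 at the transition state of the 1,3-dioxolan-2-yl member, -0.44 e, is more negative than that at the transition state of the 3,5-difluorophenyl member, -0.39 e. Does the charge on O8 at the transition state go along with the barrier here? In this pair the lower barrier in electronic energy above the separated molecules at ωB97M-V/def2-TZVP//B3LYP-D3(BJ)/def2-SVP in the gas phase goes with the more negative charge on O8 at the transition state.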